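`O=[N+]([O-])[C:3](CCCC/[CH:6]=[CH:1]/[CH:8]=[CH2:2])=[CH2:7]`

The forecaster pictured a diene made of C6, C1, C8 and C2 reaching back over a tether to the double bond between C3 and C7. The structures show what that tether is. In the reactant, `[CH2:2]=[CH:8]/[CH:1]=[CH:6]/CCCC[C:3](=[CH2:7])[N+](=O)[O-]`, C3 carries the nitro group and the methylene carbon C7, and a chain of four saturated carbons runs from C3 to C6. The diene ends in the methylene carbon C2.

Two bonds form: C2-C7 and C6-C3. C8-C1 rises to a double bond, and C2-C8, C1-C6 and C7-C3 each drop to a single bond. The product, `O=[N+]([O-])[C@@]12CCC=C[C@@H]1CCCC2`, is a fused pair of six-membered rings with the nitro group on a ring-fusion carbon. This path is the cis one.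

As drawn, from left to right, this step is an intramolecular Diels-Alder reaction.

What should the two new bonds look like at the saddle point? The forecaster reasoned that the nitro group would pull electron density out of the double bond it is attached to. It expected C2 to attack the remote carbon C7. The forecaster judged C7 to be electron-poor through conjugation with the nitro group. That bond should therefore be well advanced and short. The forecaster expected C6-C3 to stay clearly longer because that bond would have to build a quaternary centre at the ring fusion, on the carbon bearing the nitro group.

Where on the path should the saddle point lie? The forecaster reasoned that two new bonds would arise at the cost of two pi bonds, and it judged the reaction quite exothermic. It expected the nitro group to activate the double bond strongly. The forecaster concluded that the transition state should be early.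

How high should the barrier be? The forecaster argued that folding the four-carbon tether would carry a torsional cost. It reasoned that the extended reactant would have to bend before it could react, and it expected this to push the barrier above that of a comparable bimolecular reaction.

Now the calculation, beginning with the geometry. It locates a saddle point with a single imaginary frequency of 384i cm-1, and the path runs in one stage.

The bond between C2 and C7 comes up for inspection next. The optimised structure has C2-C7 measuring 2.17 Å at the transition state, against C2-C7 measuring 1.54 Å at the product end of the path. The blind forecast of 2.12 Å for C2-C7 at the transition state came out 0.05 Å too short, which counts as a hit.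

The bond between C6 and C3 is the second one to look at. Here the computed geometry has C6-C3 measuring 2.51 Å, against C6-C3 measuring 1.56 Å at the product end of the path. The blind forecast of 2.52 Å for C6-C3 at the transition state came out 0.01 Å too long, which counts as a hit.

How far have the bonds come at this point? Bond orders are Wiberg bond orders in the IAO basis and charges are IAO charges, at B3LYP-D3(BJ)/def2-SVP. The two new bonds stand at a bond order of 0.38 for C2-C7 at the transition state and a bond order of 0.19 for C6-C3. Along the diene chain the saddle point has a bond order of 1.32 for C8-C1, a bond order of 1.52 for C2-C8 and a bond order of 1.58 for C1-C6. The bond that carried the dienophile's double bond has a bond order of 1.48 for C7-C3. In the motion across the saddle point, C2-C7 makes up 72% of the stretching of the two forming bonds in the imaginary mode, and C6-C3 makes up 28% of the stretching of the two forming bonds in the imaginary mode. Measured against the product, C2-C7 has covered 38% of the way to its product bond order at the transition state, and C6-C3 has covered 20% of the way to its product bond order. The two forming bonds have made 29% of their change in bond order on average. The blind forecast that the transition state would be early holds: the transition state is early.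

The energies remain. The level is ωB97M-V/def2-TZVP//B3LYP-D3(BJ)/def2-SVP in the gas phase and the energies are given in electronic energy, unless something else is named; a barrier is counted from the minimum at the reactant end of the path. Across the whole step the calculation has a reaction energy in electronic energy between the minima at the two ends of the path at ωB97M-V/def2-TZVP//B3LYP-D3(BJ)/def2-SVP in the gas phase that comes to -46.5 kcal/mol.

A surrounding medium is the next question for the barrier. Going from the gas phase to a conductor-like polarizable continuum model of toluene at B3LYP-D3(BJ)/def2-SVP, in electronic energy, moves the barrier, counted from the reactant at its lowest located minimum, by 0.2 kcal/mol, which counts as about the same. Going from the gas phase to a conductor-like polarizable continuum model of acetonitrile at B3LYP-D3(BJ)/def2-SVP, in electronic energy, moves the barrier, counted from the reactant at its lowest located minimum, by 0.3 kcal/mol, which counts as about the same.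

That leaves the height of the barrier across the functionals. The barrier in electronic energy above the minimum at the reactant end of the path in the gas phase, always with the saddle point and the minima on both sides as optimised at B3LYP-D3(BJ)/def2-SVP, comes to 10.5 kcal/mol at B3LYP-D3(BJ)/def2-SVP, 15.0 kcal/mol at B3LYP/6-31G(d), 13.9 kcal/mol at M06-2X/6-311+G(d,p), 10.3 kcal/mol at PBE0-D3(BJ)/def2-TZVP and 16.2 kcal/mol at ωB97M-V/def2-TZVP. The blind forecast of 23.0 kcal/mol for the barrier in electronic energy above the minimum at the reactant end of the path at ωB97M-V/def2-TZVP//B3LYP-D3(BJ)/def2-SVP in the gas phase came out 6.8 kcal/mol too high.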